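`F/[CH:10]=[CH:2]/[CH:8]=[CH:1]\[CH:4]=[CH:7]/[CH2:6]c1ccccc1`

What sits on the carbons at the two ends of the chain? Fluorine and one hydrogen sit on C10, and its neighbour C2 bears one hydrogen. A phenyl ring and two hydrogens, H6 among them, sit on C6, and its neighbour C7 bears one hydrogen. The reaction as drawn is `F/[CH:10]=[CH:2]/[CH:8]=[CH:1]\[CH:4]=[CH:7]/[CH2:6]c1ccccc1>>F[CH2:10]\[CH:2]=[CH:8]/[CH:1]=[CH:4]\[CH:7]=[CH:6]\c1ccccc1`.

As drawn, from left to right, this step is a [1,7]-sigmatropic hydrogen shift.

What lies between those two ends? The reactant `F/[CH:10]=[CH:2]/[CH:8]=[CH:1]\[CH:4]=[CH:7]/[CH2:6]c1ccccc1` has a chain of seven carbons, in the order C10, C2, C8, C1, C4, C7, C6. Its three double bonds are C2-C10, C1-C8 and C7-C4, with C2-C10 drawn trans and the other two drawn cis. The saturated carbon C6 stands between the triene and the phenyl ring.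

Which bonds change? H6 passes from one end of the chain to the other: H6-C6 breaks and H6-C10 forms. Along the chain, each double bond moves by one position. C7-C4 drops to a single bond and C6-C7 rises to a double bond. C1-C8 drops to a single bond and C4-C1 rises to a double bond. C2-C10 drops to a single bond and C8-C2 rises to a double bond.

What is new in the product `F[CH2:10]\[CH:2]=[CH:8]/[CH:1]=[CH:4]\[CH:7]=[CH:6]\c1ccccc1`? C10 now bears fluorine and two hydrogens, as a saturated fluoromethyl end. C6 now bears the phenyl ring and one hydrogen, and its double bond to C7 joins that ring directly to the triene. The new double bonds C8-C2 and C4-C1 are drawn cis, and C6-C7 is drawn trans.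

Geometries from B3LYP-D3(BJ)/def2-SVP; on them electronic energies in the gas phase, barriers from the reactant at its lowest located minimum. 20.9 kcal/mol at B3LYP-D3(BJ)/def2-SVP, 22.6 kcal/mol at B3LYP-D3(BJ)/def2-TZVP: this step's barrier moves by +1.7 kcal/mol between the two. In its class, 151 steps computed alike, the same change comes to +2.1 kcal/mol in the median and to between +1.8 kcal/mol and +2.7 kcal/mol in eight of ten: this step lies under the lower end of that span. In eight of ten or more of these steps the class's median, added to the barrier at B3LYP-D3(BJ)/def2-SVP, gave the barrier at B3LYP-D3(BJ)/def2-TZVP to within 0.6 kcal/mol: on a next step of the class computed alike allow for that much. Held against this step: the sum, 23.0 kcal/mol, lies 0.4 kcal/mol from the barrier at B3LYP-D3(BJ)/def2-TZVP, 22.6 kcal/mol: inside the allowance.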